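Which groups sit on the reacting atoms of `C[C:6]#[N+:7][S-:3].C1C[C:4](=[O:8])C1>>C[C:6]1=[N:7][S:3][C:4]2(CCC2)[O:8]1`? A methyl group sits on C6, the carbon at one end of the nitrile sulfide unit, and two ring methylene groups flank C4. S3 stands at the other end of that unit, with N7 in the middle, and O8 is the terminal atom of the carbonyl group. As drawn, from left to right, this step is a 1,3-dipolar cycloaddition of a nitrile sulfide to a carbonyl group.

What is each molecule? The first, `C[C:6]#[N+:7][S-:3]`, is a chain of the methyl carbon, C6, N7 and S3, with a triple bond between C6 and N7, a formal positive charge on N7 and a formal negative charge on S3. The second, `[O:8]=[C:4]1CCC1`, is cyclobutanone: a four-membered ring of carbon atoms, one of which is C4, with O8 doubly bonded to it. Neither C4 nor C6 carries a hydrogen atom.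

Which atoms are joined? Each end of the nitrile sulfide unit takes one atom of the carbonyl group. C6-O8 forms between the nitrile carbon and the carbonyl oxygen. S3-C4 forms between the sulfur and the carbonyl carbon. Two bonds form, and none breaks.

What becomes of the bonds already there? O8-C4 drops to a single bond. C6-N7, triple as drawn in the reactant, is a double bond in the product. The formal charges on N7 and S3 are gone.

What is new in the product? A five-membered ring of C6, N7, S3, C4 and O8 has closed. The four-membered ring stays attached at C4, a spiro centre that now bears S3 and O8 as well as its two methylene groups. C6 bears O8, N7 and its methyl group.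

Electronic energies in the gas phase, barriers from the separated molecules; both levels on geometries from B3LYP-D3(BJ)/def2-SVP. The barrier of this step: 8.4 kcal/mol at M06-2X/def2-TZVP; 6.4 kcal/mol at ωB97M-V/def2-TZVP; the move, -2.0 kcal/mol. The class's own record, 35 steps computed alike: a median move of -1.9 kcal/mol, eight of ten from -2.6 kcal/mol to -1.4 kcal/mol: this step lies inside that span. What to allow for on a next step of this class computed alike: 0.7 kcal/mol around the barrier at M06-2X/def2-TZVP with the class's median added, as in eight of ten or more of these steps. On this step itself 8.4 kcal/mol with the median added gives 6.5 kcal/mol, 0.1 kcal/mol from the 6.4 kcal/mol at ωB97M-V/def2-TZVP: within that allowance; with nothing added the two barriers lie 2.0 kcal/mol apart; this step is itself among the 35 steps counted.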